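What does this step take, bond by bond: `C[c:8]1o[c:4](N)[cH:3][c:7]1C>>C[C:8]12O[C:4]1(N)[CH:3]=[C:7]2C`?

One bond is made, C4-C8, and none is broken as drawn, while C4-C3, C7-C3 and C8-C7 change their order. What changes in this step is this: a carbon-carbon bond forms, an aromatic carbon-carbon bond becomes a double bond, two aromatic carbon-carbon bonds become single bonds and two aromatic carbon-oxygen bonds become single bonds; the class of this step holds steps that start from one molecule, taken from a public data set and computed anew, that share one pattern of such changes with it. Of a structure only the changing bonds, and which of them have an atom in common, decide on membership; 10 non-hydrogen atoms is the largest member's size.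

Start with the reactant, `C[c:7]1[cH:3][c:4](N)o[c:8]1C`. It is a furan, a five-membered ring of one oxygen and four carbons, and the oxygen is bonded to C4 and to C8. C4 carries an amino group, C3 carries the one ring hydrogen, and C7 and C8 each carry a methyl group. C4 and C8 have no bond between them in this ring: they are linked through the oxygen on one side and through C3 and C7 on the other. C4-C8 forms across the ring. C4-C3 drops to a single bond, C8-C7 drops to a single bond, and C7-C3 rises to a double bond. The product is `C[C:7]1=[CH:3][C:4]2(N)O[C:8]12C`, a fused bicycle: a three-membered ring of the oxygen, C4 and C8 shares the new bond with a four-membered ring of C4, C3, C7 and C8. C4 now bears the oxygen, the amino group, C3 and C8; C8 bears the oxygen, its methyl group, C4 and C7; C3 and C7 carry the double bond of the four-membered ring.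

Measured from the minimum at the reactant end of the path, the two barriers share one level, B3LYP-D3(BJ)/def2-SVP, which also gave geometries and harmonic frequencies; the gas counts as ideal, 1 atm, 298.15 K; in this class one molecule passes through the saddle point. To reach a free energy of activation the electronic barrier is corrected for zero-point energy, for thermal enthalpy and, through minus the temperature times its change, for entropy. The electronic barrier of this step, 88.1 kcal/mol, becomes 85.4 kcal/mol in free energy: the correction amounts to -2.7 kcal/mol. The class is counted over 57 steps: their median correction is -2.7 kcal/mol, and four in five of them fall between -3.5 kcal/mol and -1.8 kcal/mol; the step told here lies inside that range. For a further step of the class: its electronic barrier less 2.7 kcal/mol, margin 0.9 kcal/mol: enough in at least four of five counted steps. Here: 88.1 kcal/mol less 2.7 kcal/mol leaves 85.4 kcal/mol, against 85.4 kcal/mol computed: 0.0 kcal/mol apart, inside the margin.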